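`[CH:4]#[N+:6][CH2-:7].Fc1cccc([C:9]#[CH:1])c1>>Fc1cccc([C:9]2=[CH:1][CH:4]=[N:6][CH2:7]2)c1`

`c1ccc([C:4]#[N+:6][CH2-:7])cc1.Fc1cccc([C:9]#[CH:1])c1>>Fc1cccc([C:9]2=[CH:1][C:4](c3ccccc3)=[N:6][CH2:7]2)c1`

One class holds both reactions shown: taken from left to right as drawn, either one is a 1,3-dipolar cycloaddition of a nitrile ylide to an alkyne.

C4 carries a hydrogen atom in the hydrogen member and a phenyl ring in the phenyl member, and that is the one change between the two drawings. Two molecules stand on the left-hand side of each reaction. One is the nitrile ylide: C4 is triply bonded to N6, which has a formal positive charge, and N6 is singly bonded to the methylene carbon C7, which has a formal negative charge. The other is an alkyne, with one hydrogen on its end carbon C1 and a fluorophenyl ring on its inner carbon C9.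

One molecule stands on the right-hand side of each reaction, and it contains a five-membered ring of four carbons and one nitrogen. That ring runs through C9, C1, C4, N6 and C7, and closes back on C9. Both members have the same two new bonds, C4-C1 and C7-C9. C1-C9 is a triple bond on the left-hand side and a double bond on the right-hand side. The carbon-nitrogen triple bond likewise appears as a double bond on the right-hand side, and the formal charges on N6 and C7 are gone. No bond is broken outright.

The phenyl ring is bonded directly to C4 on both sides of its reaction, which places it on an atom whose bonds change. On the right-hand side, that atom holds the new C4-C1 bond and the double bond to N6. In the hydrogen member, a hydrogen atom occupies this position.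

A reaction energy is, for both members, the difference between the separate, relaxed molecules of the two sides, left-hand side subtracted from right-hand side; the reaction energies compared come from the single level B3LYP-D3(BJ)/def2-SVP, for the gas phase; the structures of reactants and products were optimised once, at B3LYP-D3(BJ)/def2-SVP, and their harmonic frequencies come from that level too; lower means more negative or less positive, and a lower member is named only where the two differ by more than 1.0 kcal/mol; the zero-point-corrected energy of a molecule is its electronic energy together with what its harmonic vibrations hold at absolute zero.

In electronic energy, -93.8 kcal/mol is computed as the reaction energy of the hydrogen member, -94.7 kcal/mol as that of the phenyl member; neither is named as the lower, since 0.9 kcal/mol is too close to call.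

Taken in the zero-point-corrected energy, the reaction energy is -87.4 kcal/mol in the hydrogen member's case and -89.2 kcal/mol in the phenyl member's; the two differ by 1.8 kcal/mol, with the phenyl member the lower.

The phenyl member's reaction energy less the hydrogen member's equals the energy of an exchange on paper, in which the phenyl member's reaction runs forwards and the hydrogen member's backwards.

From electronic energy to the zero-point-corrected energy, +6.4 kcal/mol is the shift of the hydrogen member's reaction energy and +5.5 kcal/mol that of the phenyl member's: the difference goes from -0.9 kcal/mol to -1.8 kcal/mol, a change of 0.9 kcal/mol.

For 175 counted pairs from 187 reactions of the class, 0.1 kcal/mol is the median size of a difference's change, 5.7 kcal/mol that of a reaction energy's shift; in eight pairs out of ten the change is 0.7 kcal/mol or less; ranking is possible in electronic energy for 99 pairs: in the zero-point-corrected energy the ranking comes out the same in 93, opposite in none, too close to call in 6; the pairs counted for the class include this pair.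

In the case of one more pair from this class, take the difference in the zero-point-corrected energy to be its value in electronic energy: within 0.7 kcal/mol of that value eight times out of ten; of the 99 ranked pairs the ranking survives in 93; one reaction energy alone shifts by 5.7 kcal/mol in the median, at least double the 0.1 kcal/mol of a difference; the counts compare one setting with the other and give no verdict on the harmonic treatment.

Held against that rule, this pair's difference changes by 0.9 kcal/mol, outside the rule's 0.7 kcal/mol; no ranking can be given in electronic energy; in the zero-point-corrected energy the phenyl member is the lower.

How often such an estimate holds was counted on some computed cases of the class; for further cases it may hold less often.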